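`[CH:6]#[N+:5][CH2-:9].CCC[C:7]#[N:1]>>CCC[C:7]1=[N:1][CH2:9][N:5]=[CH:6]1`

`[CH:6]#[N+:5][CH2-:9].FC(F)(F)[C:7]#[N:1]>>FC(F)(F)[C:7]1=[N:1][CH2:9][N:5]=[CH:6]1`

One class holds both reactions shown: taken from left to right as drawn, either one is a 1,3-dipolar cycloaddition of a nitrile ylide to a cyano group.

The two structures differ at one place: the group on C7, propyl in the propyl member and trifluoromethyl in the trifluoromethyl member. On the left-hand side of each reaction stand two separate molecules: the nitrile ylide, with its chain of C6, N5 and C9, and a molecule whose cyano group is made up of C7 and N1. On the right-hand side stands one molecule, with a five-membered ring of C7, N1, C9, N5 and C6. Two bonds are new there: C6-C7 forms between the ylide carbon C6 and the cyano carbon, and C9-N1 forms between the methylene end and the cyano nitrogen. No bond breaks. C7-N1 is a triple bond on the left-hand side and a double bond on the right-hand side. The triple bond of the ylide becomes a ring double bond, and the formal charges on N5 and C9 are gone. The changed group stands directly on C7 on both sides: on the cyano carbon at the left, on a ring carbon at the right, an atom whose bonds change.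

A reaction energy is, for both members, the difference between the separate, relaxed molecules of the two sides, left-hand side subtracted from right-hand side; which member has the lower, that is the more negative, reaction energy is said only for differences above 1.0 kcal/mol; structures are not part of the comparison: reactants and products are the gas-phase ones in both media; the level B3LYP-D3(BJ)/def2-SVP and electronic energy are common to the four reaction energies. The propyl member's reaction energy in the gas phase amounts to -59.9 kcal/mol, the trifluoromethyl member's to -70.2 kcal/mol: a difference of 10.3 kcal/mol, and the trifluoromethyl member lies lower. The reaction energies in a conductor-like polarizable continuum model of toluene are -58.2 kcal/mol (the propyl member) and -70.5 kcal/mol (the trifluoromethyl member); the difference comes to 12.3 kcal/mol, and the lower value belongs to the trifluoromethyl member. The difference, the trifluoromethyl member's reaction energy less the propyl member's, is itself a reaction energy: that of a formal exchange, the trifluoromethyl member's reaction run forwards and the propyl member's run backwards. From the gas phase to the conductor-like model of toluene, +1.7 kcal/mol is the shift of the propyl member's reaction energy and -0.3 kcal/mol that of the trifluoromethyl member's: the difference goes from -10.3 kcal/mol to -12.3 kcal/mol, a change of 2.0 kcal/mol. The count for this class covers 38 pairs built from 30 reactions: 0.2 kcal/mol is the median size of a difference's change, 1.2 kcal/mol that of a reaction energy's shift; in eight pairs out of ten the change is 1.0 kcal/mol or less; a lower member can be named in the gas phase in 27 pairs: in the conductor-like model of toluene the same member is lower in 24, the other in none, and the call is too close in 3; this pair is part of that count. If the pair is a new one of this class, no correction is applied: the difference in the gas phase is taken over in the conductor-like model of toluene, and eight times out of ten that misses by 1.0 kcal/mol or less; the ranking is kept in 24 of 27 ranked pairs; single reaction energies are shifted at least twice as much, 1.2 kcal/mol against 0.2 kcal/mol in the median; agreement between the two settings is counted; the accuracy of the continuum model is a separate matter. For this pair the rule is off by 2.0 kcal/mol, a miss outside the 1.0 kcal/mol that covers eight pairs in ten; the trifluoromethyl member stays the lower member, in the gas phase and in the conductor-like model of toluene.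

How often such an estimate holds was counted on some computed cases of the class; for further cases it may hold less often.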